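What happens to the atoms of this alkyne when it meets boron trichloride, and what margin should I keep on the barrier of a further step like it?

Let us begin with the two structures as drawn: `FC(F)(F)OC[C:8]#[CH:9].Cl[B:1](Cl)[Cl:7]>>FC(F)(F)OC/[C:8](=[CH:9]/[B:1](Cl)Cl)[Cl:7]`.

The step drawn here, read from left to right, is a haloboration of an alkyne, boron and the halogen adding to one side over four centres.

The alkyne is a terminal one. C9 carries a single hydrogen, and C8 carries a methylene group whose carbon is bonded to the oxygen of a trifluoromethoxy group. The partner is boron trichloride, in which B1 carries three chlorines, one of them labelled Cl7. C9-B1 forms, joining boron to the carbon that bears the hydrogen. C8-Cl7 forms at the carbon that bears the methylene group, and B1-Cl7 breaks: Cl7 passes from boron to C8. C9-C8, drawn triple in the alkyne, is drawn double in the product. The product's double bond has B1 and Cl7 drawn on one side of it, with the methylene group across from B1.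

The zero of every barrier is the separated molecules; nothing was optimised in a solvent model: the gas-phase geometries are kept, and the energy in such a model is computed on them as they are; barriers are told in electronic energy, at B3LYP-D3(BJ)/def2-SVP.

The barrier of this step is 13.9 kcal/mol in the gas phase, 11.0 kcal/mol in a conductor-like polarizable continuum model of acetonitrile: the change of medium shifts the barrier by -2.9 kcal/mol.

Among the steps counted for the class, 56 in all, the barrier shifts by a median of -3.3 kcal/mol, in eight of ten steps by -5.6 kcal/mol to -1.0 kcal/mol; this step is one of the counted; it lies within that span.

Where a further step of this class comes in, to get the barrier in the conductor-like model of acetonitrile, take 3.3 kcal/mol off the one in the gas phase, plus or minus 2.3 kcal/mol, the span's greatest distance from the median; the margin tells how well the one medium's barrier can stand in for the other's, nothing on the continuum model's accuracy; more than half of the median shift is margin here (2.3 kcal/mol of 3.3 kcal/mol): the direction carries to a further step, the size much less so.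

Carried out on this step, the rule gives 13.9 kcal/mol less 3.3 kcal/mol, that is 10.6 kcal/mol, while the conductor-like model of acetonitrile gives 11.0 kcal/mol, so that 0.4 kcal/mol lies between the two, inside the margin; without the 3.3 kcal/mol of the rule the gap is 2.9 kcal/mol.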